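`C[CH:11](O)[C:8](C)(N)[O:6]N>>C[C:11](O)([O:6]N)[CH:8](C)N` is the first reaction, and `N[C:7]1=[C:4](N)C[CH2:1][C:12]1=O>>N[C:7](=[C:12]=O)[C:4]1(N)C[CH2:1]1` is the second reaction. If I rank these two barriers by electronic energy alone, does that ranking, and the gap between the two, still stand once zero-point energy, enthalpy and free energy have been worked through?

Start with the first reaction and its starting material, `C[CH:11](O)[C:8](C)(N)[O:6]N`. It is an open chain of four carbons, and every bond in it is a single bond. The two inner carbons are C11 and C8, and each of them carries one of the terminal methyl groups. C11 also bears a hydroxyl group and the hydrogen H11. C8 bears an amino group and the oxygen O6. O6 in turn carries a nitrogen of its own; the whole substituent is an aminooxy group. C8 has no hydrogen at the start.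

What changes is a swap between neighbours. H11 leaves C11 and goes to C8, while O6 leaves C8 and goes to C11, taking its nitrogen along. In labels: C11-H11 breaks and C8-O6 breaks, C8-H11 forms and C11-O6 forms. Two bonds break and two bonds form, and the carbon-carbon bond between the two inner carbons stays as drawn. At the transition state the reacting atoms C11, H11, C8 and O6 form a ring of four atoms. The product is `C[C:11](O)([O:6]N)[CH:8](C)N`. Now C11 holds two oxygens, that of the hydroxyl group and O6, and C8 holds the amino group and the former H11. Every group of the starting material is still there; two of them have traded places.

The second reaction starts from `N[C:7]1=[C:4](N)C[CH2:1][C:12]1=O`. This is a five-membered carbon ring with a ketone in it and a carbon-carbon double bond next to the ketone. C12 is the carbonyl carbon. C7 is attached to C12, bears an amino group and is doubly bonded to C4, which bears the second amino group. C4 is attached to an unlabelled methylene group. That methylene group is attached to the methylene carbon C1, and C1 is attached to C12.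

Here C1 lets go of the carbonyl carbon and attaches itself to C4. C1-C12 breaks and C1-C4 forms. One bond breaks and one bond forms. In the same step C12-C7 rises to a double bond and C7-C4 drops to a single bond. At the transition state the reacting atoms C1, C12, C7 and C4 form a ring of four atoms. The product is `N[C:7](=[C:12]=O)[C:4]1(N)C[CH2:1]1`. The five-membered ring is gone. In its place stand a three-membered carbon ring and a ketene. The three-membered ring is made of C4, C1 and the unlabelled methylene group, and C4 keeps its amino group. C7 keeps its amino group too, hangs on C4 by a single bond and carries the ketene unit through C12.

What do the drawings share, and where do they part? Each starting material is turned into an isomer of itself, each carries amino groups, and each passes through a ring of four reacting atoms. One molecule is a chain and stays a chain; the other is a ring that contracts. One keeps all its functional groups and has single bonds on both sides of the arrow; the other shifts its double bonds and ends with a functional group that was absent at the start. One moves a hydrogen and an oxygen between two carbons; the other moves a carbon from one carbon to another. In the first reaction a hydrogen is among the atoms whose bonds form or break, in the second reaction none is; both start from one molecule and end as one.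

Now to the energies.

Each barrier is counted from the minimum at the reactant end of the path; all stand at ωB97M-V/def2-TZVP on geometries from B3LYP-D3(BJ)/def2-SVP in the gas phase. The frequencies at B3LYP-D3(BJ)/def2-SVP give the zero-point and thermal terms; the temperature is 298.15 K. For the first reaction, in kcal/mol: 81.7 in electronic energy, 75.7 with zero-point energy, 75.8 as an enthalpy, 75.4 as a free energy (harmonic, 1 atm), 75.4 as a free energy (low modes after Grimme, 1 M). For the second reaction, in kcal/mol: 79.8 in electronic energy, 76.5 with zero-point energy, 76.9 as an enthalpy, 76.2 as a free energy (harmonic, 1 atm), 76.2 as a free energy (low modes after Grimme, 1 M).

What does zero-point energy do to each barrier? In the calculation, zero-point energy shifts the first reaction's barrier by -6.0 kcal/mol and the second reaction's by -3.3 kcal/mol; 2.7 kcal/mol lies between the two steps, and the lower one is the first reaction's. And the step from enthalpy to free energy? Going from enthalpy to free energy (harmonic, 1 atm) moves the first reaction's barrier by -0.4 kcal/mol and the second's by -0.7 kcal/mol: about the same step in both.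

How do these two zero-point steps sit among other computed reactions of their own kinds? Among the 2,900 computed reactions from one molecule with a hydrogen among the atoms whose bonds form or break the zero-point step has a median of -3.7 kcal/mol and its first and last tenth at -5.5 kcal/mol and -2.6 kcal/mol: the first reaction's, -6.0 kcal/mol, lies below the first. Among the 4,051 computed reactions from one molecule with no hydrogen among the atoms whose bonds form or break the zero-point step has a median of -1.8 kcal/mol and its first and last tenth at -3.3 kcal/mol and -0.8 kcal/mol: the second reaction's, -3.3 kcal/mol, lies between these two tenths.

That leaves the change of standard state.

From 1 atm to 1 M neither free-energy barrier moves: in each reaction one species becomes one saddle point.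

Back to the question from the start: do the two barriers keep their order? By the computed numbers, the first reaction's barrier is the higher by 1.9 kcal/mol in electronic energy and the lower by 0.8 kcal/mol in free energy (low modes after Grimme, 1 M): the two have changed places. How does this pair stand among other pairs of its kind? As in 81 of 100 pairs of this kind, the reaction with a hydrogen among the atoms whose bonds form or break has the lower zero-point step.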